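`[CH:5]#[N+:1][NH-:6].C/[CH:4]=[CH:9]/C=O>>C[C@H:4]1[CH:5]=[N:1][NH:6][C@@H:9]1C=O`

`[CH:5]#[N+:1][NH-:6].C/[CH:4]=[CH:9]/C>>C[C@@H:4]1[CH:5]=[N:1][NH:6][C@H:9]1C`

Read from left to right, both reactions drawn here are of one class: each is a 1,3-dipolar cycloaddition of a nitrile imine to an alkene.

Both reactions start from the same nitrile imine: C5 carries one hydrogen and is triple-bonded to N1, which bears the positive charge, and N1 is bonded to N6, which bears the negative charge and one hydrogen. Both alkenes share one core as well, a C4-C9 double bond with a methyl group on C4. In each reaction two new bonds form, C5-C4 and N6-C9. C4-C9 drops to a single bond, C5-N1 drops to a double bond, and no bond breaks. The one change sits on C9: the formyl member has a formyl group there, the methyl member a methyl group. C9 is an atom that gains a bond. Each product is a neutral ring of five atoms, N1, N6, C9, C4 and C5, with a hydrogen on N6 and two stereocentres, C4 and C9.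

Two barriers that lie 1.0 kcal/mol or less apart count as too close to call; the energies at both levels rest on the geometries optimised at B3LYP-D3(BJ)/def2-SVP; electronic energy and the gas phase hold for every barrier here; the zero of both barriers is the separated molecules.

At M06-2X/def2-TZVP one finds a barrier of 6.1 kcal/mol for the formyl member and of 11.2 kcal/mol for the methyl member: the two lie 5.1 kcal/mol apart, and the formyl member has the lower barrier.

The formyl member's barrier stands at 5.5 kcal/mol and the methyl member's at 9.9 kcal/mol at ωB97M-V/def2-TZVP, a gap of 4.4 kcal/mol with the formyl member as the lower.

From M06-2X/def2-TZVP to ωB97M-V/def2-TZVP the formyl member's barrier moves by -0.6 kcal/mol and the methyl member's by -1.3 kcal/mol; with its sign, as the methyl member's barrier less the formyl member's, the gap reads +5.1 kcal/mol and then +4.4 kcal/mol: a move of 0.7 kcal/mol.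

For the 115 pairs counted in this class, which 134 reactions make up, the same change of level moves a barrier by 1.4 kcal/mol in the median and a pair's gap by 0.2 kcal/mol, sizes without sign; eight of ten gaps move by 0.4 kcal/mol or less; counted over the 83 pairs whose gap is called at M06-2X/def2-TZVP: the same order at ωB97M-V/def2-TZVP in 81, the other order in none, too close to call in 2; this pair is one of those counted.

As for a further pair of this class, the estimate of the gap at ωB97M-V/def2-TZVP is the gap at M06-2X/def2-TZVP, to within 0.4 kcal/mol in eight cases of ten; a barrier by itself moves by 1.4 kcal/mol in the median, at least twice as far as a gap (0.2 kcal/mol); these numbers leave aside how near either level comes to the truth.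

This pair's own move of the gap, 0.7 kcal/mol, lies beyond the 0.4 kcal/mol of eight in ten; the formyl member has the lower barrier at M06-2X/def2-TZVP and at ωB97M-V/def2-TZVP alike: the order holds.

How often such an estimate holds was counted on some computed cases of the class; for further cases it may hold less often.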